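The bonds to settle in `O=C[CH2:7][C@H:6](C(F)(F)F)[O:9][CH:2]=[O:3]>>O=C/[CH:7]=[CH:6]\C(F)(F)F.[O:9]=[CH:2][OH:3]` are these: H7-O3 has to form, H7-C7 has to break, and C6-O9 has to break.

I read the reactant atom by atom. C6 carries the trifluoromethyl group and O9. C7 carries the aldehyde group and H7. O9 is joined to C2, and C2 holds O3 as its carbonyl oxygen. H7 has to travel from C7 to O3. C7-C6 rises to a double bond. O9-C2 rises to a double bond. C2-O3 drops to a single bond. What leaves is `O=CO`, and what stays is `O=C/C=C\C(F)(F)F`.

As drawn, from left to right, this step is an ester pyrolysis (syn elimination of an acid from a carboxylic or carbonic ester).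

I go on to the saddle point. There the reacting atoms H7, C7, C6, O9, C2 and O3 form a ring of six atoms. The saddle point is s-trans: the carbonyl group on C7 that takes no part has its oxygen on the side of its bond to C7 away from the forming double bond C7-C6.

Now the geometry. The saddle point and the minima on both sides were optimised at B3LYP-D3(BJ)/def2-SVP, in the gas phase. Every other level here is a single point on those geometries. I have four other levels to look at. How high is this saddle point at each of them? How far does the number differ from one level to the next? I fix the convention now: unless the sentence names something else, read every energy as electronic energy at B3LYP-D3(BJ)/def2-SVP in the gas phase and every barrier as measured from the reactant at its lowest located minimum.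

I take the shifts one at a time, and I begin with the dispersion term alone. At B3LYP-D3(BJ)/def2-SVP, in electronic energy, the D3(BJ) dispersion term moves the barrier, counted from the reactant at its lowest located minimum, by 0.4 kcal/mol: the two values count as about the same. Next I change the level. From B3LYP-D3(BJ)/def2-SVP to ωB97X-D/def2-SVP//B3LYP-D3(BJ)/def2-SVP the barrier, counted from the reactant at its lowest located minimum, rises by 4.3 kcal/mol; both barriers are in electronic energy in the gas phase. Same functional, another basis set. From B3LYP-D3(BJ)/def2-SVP to ωB97X-D/6-311+G(d,p)//B3LYP-D3(BJ)/def2-SVP the barrier, counted from the reactant at its lowest located minimum, rises by 4.0 kcal/mol; both barriers are in electronic energy in the gas phase. One level remains. From B3LYP-D3(BJ)/def2-SVP to M06-2X/6-31G(d)//B3LYP-D3(BJ)/def2-SVP the barrier, counted from the reactant at its lowest located minimum, rises by 8.1 kcal/mol; both barriers are in electronic energy in the gas phase.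

Now the heights themselves, in the same order. The geometry's own level carries a 46.4 kcal/mol barrier in electronic energy above the reactant at its lowest located minimum at B3LYP-D3(BJ)/def2-SVP in the gas phase. Next comes a 46.8 kcal/mol barrier in electronic energy above the reactant at its lowest located minimum at B3LYP/def2-SVP//B3LYP-D3(BJ)/def2-SVP in the gas phase. Then I write down a 50.7 kcal/mol barrier in electronic energy above the reactant at its lowest located minimum at ωB97X-D/def2-SVP//B3LYP-D3(BJ)/def2-SVP in the gas phase. After that stands a 50.4 kcal/mol barrier in electronic energy above the reactant at its lowest located minimum at ωB97X-D/6-311+G(d,p)//B3LYP-D3(BJ)/def2-SVP in the gas phase. The last level gives a 54.5 kcal/mol barrier in electronic energy above the reactant at its lowest located minimum at M06-2X/6-31G(d)//B3LYP-D3(BJ)/def2-SVP in the gas phase.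

One question remains. What lies between the two sides of the step, once the two products are apart? I go through the levels again. The calculation gives a reaction energy of 22.0 kcal/mol in electronic energy between the separate, relaxed molecules of the two sides at B3LYP-D3(BJ)/def2-SVP in the gas phase. Next comes a reaction energy of 17.9 kcal/mol in electronic energy between the separate, relaxed molecules of the two sides at B3LYP/def2-SVP//B3LYP-D3(BJ)/def2-SVP in the gas phase. Then I write down a reaction energy of 24.4 kcal/mol in electronic energy between the separate, relaxed molecules of the two sides at ωB97X-D/def2-SVP//B3LYP-D3(BJ)/def2-SVP in the gas phase. After that stands a reaction energy of 18.6 kcal/mol in electronic energy between the separate, relaxed molecules of the two sides at ωB97X-D/6-311+G(d,p)//B3LYP-D3(BJ)/def2-SVP in the gas phase. The last one is a reaction energy of 27.8 kcal/mol in electronic energy between the separate, relaxed molecules of the two sides at M06-2X/6-31G(d)//B3LYP-D3(BJ)/def2-SVP in the gas phase.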